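In `O=C[C:6]#[N+:3][S-:9].CC[C:7]#[C:5]C(=O)OC>>CC[c:7]1[c:6](C=O)[n:3][s:9][c:5]1C(=O)OC`, the bonds that have to be made are C6-C7 and S9-C5. As drawn, from left to right, this step is a 1,3-dipolar cycloaddition of a nitrile sulfide to an alkyne.

What is the three-atom partner? It is the nitrile sulfide `O=C[C:6]#[N+:3][S-:9]`, an open chain of C6, N3 and S9. C6 is triple-bonded to N3 and carries a formyl group. N3 carries the formal positive charge and is bonded to S9. S9, the end of the chain, carries the formal negative charge and has no other neighbour.

What does this chain meet? The alkyne `CC[C:7]#[C:5]C(=O)OC` is neutral, and its triple bond lies between two substituted carbons. C7 bears an ethyl group. C5 bears a methyl ester group, joined through the carbonyl carbon of the ester. Neither alkyne carbon carries a hydrogen.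

Which end of the chain goes to which alkyne carbon? C6, the carbon end, is joined to C7, the carbon with the ethyl group. S9, the sulfur end, is joined to C5, the carbon with the ester group.

What becomes of the two triple bonds? No bond breaks in this step. C6-N3 and C7-C5 are triple bonds on the left of the arrow; on the right each is a ring bond, and neither is triple.

What is new in the product? `CC[c:7]1[c:6](C=O)[n:3][s:9][c:5]1C(=O)OC` holds a five-membered ring of C7, C6, N3, S9 and C5, an isothiazole, and the two formal charges are gone. The formyl group stands on C6 beside the ethyl group on C7, and the ester group stands on C5 beside S9.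

On geometries from B3LYP-D3(BJ)/def2-SVP throughout: electronic energies in the gas phase, with barriers from the separated molecules. This step's barrier is 9.5 kcal/mol at M06-2X/def2-TZVP and 8.1 kcal/mol at ωB97M-V/def2-TZVP: it moves by -1.4 kcal/mol. For that change the class's median is -1.8 kcal/mol over 298 steps computed alike; eight of ten lie between -2.5 kcal/mol and -1.2 kcal/mol; this step lies inside that span. A next step of this class computed alike: its barrier at M06-2X/def2-TZVP plus the class's median, give or take 0.7 kcal/mol, is what to expect at ωB97M-V/def2-TZVP: it held in eight of ten or more of these steps. On this step itself 9.5 kcal/mol with the median added gives 7.7 kcal/mol, 0.4 kcal/mol from the 8.1 kcal/mol at ωB97M-V/def2-TZVP: within that allowance.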